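In `CC(C)[C@H:1]1[CH:3]=[C:5](C(F)(F)F)[O:7]1>>CC(C)/[CH:1]=[CH:3]/[C:5](C(F)(F)F)=[O:7]`, an isopropyl group sits on C1, the one saturated ring carbon, which also carries a hydrogen and is a stereocentre as drawn. The branching carbon of that group, with its two methyl groups, is bonded directly to C1. A trifluoromethyl group sits on C5, which is bonded to O7 and double-bonded to C3. C3 lies between C1 and C5 and bears a hydrogen and nothing else. The starting molecule is a ring of four atoms, three carbons and one oxygen, and that oxygen is an enol ether oxygen, joined to one saturated carbon and one alkene carbon. The ring opens at one place: O7-C1 breaks. In the same step, O7-C5 rises to a double bond, C3-C1 rises to a double bond, and C5-C3 drops to a single bond. What comes out is an open chain: C5 is now a ketone carbon with O7 as its carbonyl oxygen, and C1 and C3 are the two carbons of an alkene, drawn in the (E) form.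

Of this reaction's class 54 reactions are computed by us and summarised on a card (the numbers of one class's reactions, counted together); each is, as drawn, a four-electron ring opening of a 2H-oxete; without exception they start from a 2H-oxete with a group at position 2, the saturated carbon, a 3-methyl or 4-methyl-2H-oxete with a group at position 2, a 2-methyl-2H-oxete with a group at position 3 or 4, or a 2H-oxete with a trifluoromethyl group at position 4 and a group at position 2; for each the path counted is the one that forms the new stereogenic double bond in the (E) form. Energies are electronic energies at ωB97M-V/def2-TZVP//B3LYP-D3(BJ)/def2-SVP in the gas phase; a barrier counts from the minimum at the reactant end of the path. Half of the card's barriers lie under 21.2 kcal/mol, half over it; the middle eight tenths reach from 15.2 kcal/mol to 27.5 kcal/mol. On its own members, one left out at a time, the card's estimate errs by 3.9 kcal/mol on the mean and stays within two kcal/mol for 31% of them. Estimated from the other members alone, this reaction's barrier is 21.1 kcal/mol. For this reaction the calculation gives a barrier of 25.8 kcal/mol. Of the card's barriers eight in ten fill a range, and this one lies inside it. The estimate stands 4.7 kcal/mol too low, which is larger than the 3.9 kcal/mol that the card errs by on the mean. At the saddle point, O7-C1: between 1.96 Å and 2.01 Å in eight of ten of the card's reactions, 1.98 Å by the card's estimate, 2.01 Å in the calculation.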